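The forecaster judged the kind of step from the two structures alone. Let us put the same drawing on our board and read it slowly: `C[C:7]1=[CH:5]CC[CH:9]=[CH:3]1.FC(F)[CH:6]=[O:4]>>C[C:7]1=[CH:3][C@@H:9]2CC[C@H:5]1[C@@H:6](C(F)F)[O:4]2`. The step drawn here, read from left to right, is a hetero-Diels-Alder reaction of a diene with a heterodienophile. Partner A is `C[C:7]1=[CH:5]CC[CH:9]=[CH:3]1`, which bears C3, C5, C7 and C9, and partner B is `[O:4]=[CH:6]C(F)F`, which bears O4 and C6.

Partner A is a six-membered ring. A methyl group stands on C7, the diene runs over C5, C7, C3 and C9, and two methylene carbons join its ends, C5 and C9. Partner B carries a difluoromethyl group on C6. Two bonds form, C5-C6 and C9-O4. In the drawn product, C6-O4 has dropped to a single bond, as have C5-C7 and C3-C9, while C7-C3 has risen to a double bond.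

Now we follow the reasoning from the structures. The forecaster reasoned that the methyl group on C7 would make the neighbouring diene end, C5, a better nucleophile. It reasoned that the difluoromethyl group would make C6 an excellent electrophile. The forecaster expected C5-C6 to be fairly advanced at the transition state. It expected C9-O4 to stay clearly behind because oxygen should be the less electrophilic end of the carbonyl. The forecaster argued that the fluorines would lower the barrier and that the methyl group would help slightly. It also expected the ring to spare the diene any conformational penalty. The forecaster concluded that the transition state would be central because one bond should be well formed and the other only loosely formed.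

We now clear that side of the board and go to the calculation, one item at a time. It locates a saddle point with a single imaginary frequency of 452i cm-1. The reacting atoms there form a ring of six atoms, and the path is the exo one. Along the path the bonds change in one stage.

Take the new carbon-carbon bond. The path ends with C5-C6 measuring 1.55 Å at the product end of the path, and the optimised saddle point has C5-C6 measuring 2.04 Å at the transition state. The forecast of 2.05 Å for C5-C6 came out 0.01 Å too long, which counts as a hit.

Now the new carbon-oxygen bond. Its value in the product is C9-O4 measuring 1.45 Å at the product end of the path, against C9-O4 measuring 2.18 Å at the transition state. For this distance, the forecast of 2.45 Å for C9-O4 came out 0.27 Å too long.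

Distances alone leave us without a common scale, so we bring in electron sharing. The charges are IAO charges and the bond orders are of Wiberg's kind, in the IAO basis, at B3LYP-D3(BJ)/def2-SVP. The optimised structure has a C7-C3 bond order of 1.36 at the transition state and a C5-C7 bond order of 1.35. The other pair from the drawing shows a C3-C9 bond order of 1.50 and a C6-O4 bond order of 1.46. The forming bonds carry a C5-C6 bond order of 0.46 and a C9-O4 bond order of 0.26. C5-C6 stands at 47% of its change in bond order, and C9-O4 stands at 28% of its change in bond order. On average the two forming bonds stand at 38% of their change in bond order. The blind forecast that the transition state would be central does not hold: the saddle point is early.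

Back to the motion at the saddle point, which divides between the forming bonds. Of the stretching of the two forming bonds in the imaginary mode, C5-C6 makes up 69%.

What about the electrons passing between the molecules? Partner A has given up 0.31 e of charge at the transition state, and partner B has taken up 0.31 e of charge at the transition state.

We are ready for the energies. Unless the sentence names something else, read every energy as electronic energy with zero-point energy at ωB97M-V/def2-TZVP on geometries from B3LYP-D3(BJ)/def2-SVP in the gas phase and every barrier as measured from the separated molecules. Over the whole step we have a reaction energy that comes to -22.5 kcal/mol between the separate, relaxed molecules of the two sides, in electronic energy with zero-point energy at ωB97M-V/def2-TZVP//B3LYP-D3(BJ)/def2-SVP in the gas phase. For the frontier orbitals, the gap from the HOMO of partner A to the LUMO of partner B at B3LYP-D3(BJ)/def2-SVP, 3.8 eV, is smaller than the gap from the HOMO of partner B to the LUMO of partner A at B3LYP-D3(BJ)/def2-SVP, 7.3 eV. The price of bending the two molecules into their saddle-point shapes goes on the board next. The 25.3 kcal/mol of electronic energy to distort partner A, the 15.1 kcal/mol of electronic energy to distort partner B and the electronic interaction energy of -28.9 kcal/mol between them add up to the barrier of 11.5 kcal/mol in electronic energy above the separated molecules at B3LYP-D3(BJ)/def2-SVP in the gas phase. The climb we set out to estimate is a barrier of 19.5 kcal/mol above the separated molecules, in electronic energy with zero-point energy at ωB97M-V/def2-TZVP//B3LYP-D3(BJ)/def2-SVP in the gas phase. The blind forecast of 23.0 kcal/mol for the barrier in electronic energy with zero-point energy above the separated molecules at ωB97M-V/def2-TZVP//B3LYP-D3(BJ)/def2-SVP in the gas phase came out 3.5 kcal/mol too high.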